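Two bonds have to break in the reaction `O=C(C(F)(F)F)[C:1]1=[CH:9][C@@H:5](c2ccccc2)[N:6]=[N:2][CH2:3]1>>O=C(C(F)(F)F)[C:1](/[CH:9]=[CH:5]\c1ccccc1)=[CH2:3].[N:6]#[N:2]`: C5-N6 and C3-N2. The step drawn here, read from left to right, is a retro-Diels-Alder loss of dinitrogen from a 3,6-dihydropyridazine to a diene. The dihydropyridazine `O=C([C:1]1=[CH:9][C@@H:5](c2ccccc2)[N:6]=[N:2][CH2:3]1)C(F)(F)F` is a six-membered ring of the atoms C1, C9, C5, N6, N2 and C3, with one double bond between C1 and C9 and another between N2 and N6. The two nitrogen atoms stand side by side in the ring, and each is held to the carbon skeleton by one single bond: N6 to C5 and N2 to C3. These are the two bonds that break, and the two nitrogen atoms leave as one molecule, dinitrogen `[N:6]#[N:2]`. N2-N6 rises from a double to a triple bond. The four carbon atoms C3, C1, C9 and C5 remain as an open chain, the diene `[CH2:3]=[C:1](/[CH:9]=[CH:5]\c1ccccc1)C(=O)C(F)(F)F`. In this chain, C1-C3 rises to a double bond, C5-C9 rises to a double bond, and C9-C1 drops to a single bond. No new pair of atoms becomes bonded: every carbon-carbon link of the diene is present in the ring already.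

The groups at the reacting atoms differ from one end of the chain to the other. C1 carries a carbonyl group, whose carbon also bears a trifluoromethyl group. This group stays on C1 in the diene, where C1 is an inner atom of the chain. C1 is bonded directly to C3 and reaches C5 through C9. C3 is a methylene group in the ring, bound to N2, and it becomes the methylene end of the diene. C9 carries one hydrogen. C5 carries a phenyl group and one hydrogen and is the stereocentre of the ring; in the diene it is the other end of the chain, still bearing the phenyl group, and the stereocentre is gone. The two breaking bonds therefore start from different carbon atoms: C5-N6 from a carbon with a phenyl group, C3-N2 from a carbon with two hydrogens.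

Energies are electronic, at B3LYP-D3(BJ)/def2-SVP in the gas phase, counted from the minimum at the reactant end of the path; how far a bond has come means the share made of its change in Wiberg bond order between the path's two ends. This step's barrier is 7.3 kcal/mol and its reaction energy -30.2 kcal/mol. The saddle point in numbers: C5-N6 2.06 Å (bond order 0.43) and C3-N2 1.63 Å (bond order 0.74). On the mean the two breaking bonds have come 38% of their way at the saddle point; the 274 steps of its class computed alike show a median of 38%, eight of ten between 35% and 41%: this step lies inside that span. Of these steps the half with a reaction energy of -31.5 kcal/mol or under has its saddle points at a median of 38%, the other half at 39%: within a point of each other: in this class the two halves do not part; this step is of the less downhill half. Three classes, computed alike and ordered by their median reaction energies, each with that median and, behind it, the median of how far the bonds have come at its saddle points: this step's class, 274 steps: -31.5 kcal/mol, 38%; a 1,3-dipolar cycloaddition of a diazo compound to an alkene, 657 steps: -23.3 kcal/mol, 34%; a Cope rearrangement, 509 steps: -2.0 kcal/mol, 49%. In this step's class the bonds have come within 3 points of the class's median in eight of ten or more of the steps: so much to allow for on a next step of the class. At the more reliable ωB97M-V/def2-TZVP the median reaction energy for the 1,3-dipolar cycloaddition of a diazo compound to an alkene would be about -31 kcal/mol in place of -23.3 kcal/mol.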